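Which bonds have to be made here, and which have to give way? Read them off the labelled reaction `C[C:3](C)=[S+:1][O-:8].COC(C[C:5]#[CH:9])OC>>COC(C[C:5]1=[CH:9][C:3](C)(C)[S:1][O:8]1)OC`: C3-C9 and O8-C5 are new on the product side, and these are the two bonds that form.

As drawn, from left to right, this step is a 1,3-dipolar cycloaddition of a sulfine (a thiocarbonyl oxide) to an alkyne.

What do you have on the left? In the sulfine, C3 is double-bonded to S1, and S1 carries O8. C3 bears two methyl groups. S1 has a formal positive charge and O8 a formal negative charge. In the alkyne, the triple bond joins C5 and C9. C9 is the terminal carbon and bears one hydrogen. C5 bears a methylene group, and that methylene is joined to a carbon with two methoxy groups and one hydrogen.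

What do you have on the right? You have one neutral molecule, with a ring of five atoms: C3, S1, O8, C5, C9, and back to C3. What is gone? As drawn, no two atoms lose their connection: C3-S1 drops to a single bond, and C9-C5 drops to a double bond. On the product side, C3 has four single bonds, to its two methyl groups, to S1 and to C9.

Both levels are run on one set of geometries, from B3LYP-D3(BJ)/def2-SVP; by reaction energy is meant the difference between the separate, relaxed molecules of the two sides; the energies are electronic, in the gas phase. At B3LYP-D3(BJ)/def2-SVP this step's reaction energy is -61.2 kcal/mol; at B3LYP-D3(BJ)/def2-TZVP it is -42.8 kcal/mol, a shift of +18.4 kcal/mol. Among the 679 steps counted for this class, shifts run from +17.7 kcal/mol to +20.7 kcal/mol in eight cases of ten, with a median of +19.0 kcal/mol; among those counted, this step lies inside that span. With a further step of this class in hand, the reaction energy at B3LYP-D3(BJ)/def2-TZVP is estimated as the one at B3LYP-D3(BJ)/def2-SVP plus 19.0 kcal/mol, allowing 1.7 kcal/mol, that span's farthest reach from its median; that margin is on the change of level alone. For this step the rule yields -61.2 kcal/mol plus 19.0 kcal/mol, that is -42.2 kcal/mol, where B3LYP-D3(BJ)/def2-TZVP gives -42.8 kcal/mol; the difference, 0.6 kcal/mol, is inside the margin.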